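I start with `O=[C:9]1[O:6][CH2:5][C@@:2]12CO2` and read what is drawn. C9 is a carbonyl carbon. It carries an oxygen outside the ring, and it is bonded to O6 and to C2. O6 goes on to the methylene carbon C5, and C5 goes back to C2. That closes a lactone ring of four atoms. C2 is a spiro carbon. It also belongs to an epoxide, a ring of three atoms with one oxygen and one further methylene group. C2 therefore bears no hydrogen.

Now the products. One is `O=[C:9]=[C:2]1CO1`, the other is `[O:6]=[CH2:5]`. I map them back. C5 and O6 leave as one molecule. C9 and C2 stay behind with the epoxide untouched.

I commit to the bond list. C5-C2 breaks. C9-O6 breaks. Those are the two bonds that break, and no bond forms. C9-C2 rises to a double bond. O6-C5 rises to a double bond. The whole step is `O=[C:9]1[O:6][CH2:5][C@@:2]12CO2>>O=[C:9]=[C:2]1CO1.[O:6]=[CH2:5]`.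

At the saddle point the reacting atoms C9, O6, C5 and C2 form a ring of four atoms. The saddle point and the minima on both sides of it were optimised at B3LYP-D3(BJ)/def2-SVP. The other levels are single points on those geometries.

Now my questions. How high is the barrier at the level of the geometries? What do the other levels give for it? What does the step cost from end to end? By how much does each level differ from the geometry's own?

Before any energy I fix the convention: what follows is electronic energy at B3LYP-D3(BJ)/def2-SVP in the gas phase wherever nothing else is named, with each barrier counted from the minimum at the reactant end of the path.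

Barriers next, one level after another. In the calculation, on the geometries optimised at B3LYP-D3(BJ)/def2-SVP, the saddle point's and those of the minima on both sides, the barrier in electronic energy above the minimum at the reactant end of the path in the gas phase comes to 62.0 kcal/mol at B3LYP-D3(BJ)/def2-SVP, 62.8 kcal/mol at B3LYP/def2-SVP, 67.3 kcal/mol at M06-2X/def2-TZVP and 66.8 kcal/mol at ωB97M-V/def2-TZVP.

Now the reaction energies, in the same order of levels. The geometry's own level yields a reaction energy in electronic energy between the minima at the two ends of the path at B3LYP-D3(BJ)/def2-SVP in the gas phase that comes to 50.6 kcal/mol. The next entry is a reaction energy in electronic energy between the minima at the two ends of the path at B3LYP/def2-SVP//B3LYP-D3(BJ)/def2-SVP in the gas phase that comes to 49.7 kcal/mol. Then comes a reaction energy in electronic energy between the minima at the two ends of the path at M06-2X/def2-TZVP//B3LYP-D3(BJ)/def2-SVP in the gas phase that comes to 53.6 kcal/mol. The fourth is a reaction energy in electronic energy between the minima at the two ends of the path at ωB97M-V/def2-TZVP//B3LYP-D3(BJ)/def2-SVP in the gas phase that comes to 55.2 kcal/mol.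

That leaves the shifts against the geometry's own level, again in that order. To begin, going from B3LYP-D3(BJ)/def2-SVP to B3LYP/def2-SVP//B3LYP-D3(BJ)/def2-SVP, in electronic energy in the gas phase, moves the barrier, counted from the minimum at the reactant end of the path, by 0.8 kcal/mol, which counts as about the same. Next, going from B3LYP-D3(BJ)/def2-SVP to M06-2X/def2-TZVP//B3LYP-D3(BJ)/def2-SVP, in electronic energy in the gas phase, raises the barrier, counted from the minimum at the reactant end of the path, by 5.4 kcal/mol. Finally, going from B3LYP-D3(BJ)/def2-SVP to ωB97M-V/def2-TZVP//B3LYP-D3(BJ)/def2-SVP, in electronic energy in the gas phase, raises the barrier, counted from the minimum at the reactant end of the path, by 4.9 kcal/mol.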